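Bromo member: `Br[C:8]([CH:6]=[C:5]=[O:9])=[O:10].C1C[C:3](=[O:1])C1>>Br[C:8]1=[CH:6][C:5](=[O:9])[O:1][C:3]2(CCC2)[O:10]1`. Trifluoromethyl member: `FC(F)(F)[C:8]([CH:6]=[C:5]=[O:9])=[O:10].C1C[C:3](=[O:1])C1>>FC(F)(F)[C:8]1=[CH:6][C:5](=[O:9])[O:1][C:3]2(CCC2)[O:10]1`.

The two reactions shown share their class: either one, taken from left to right as drawn, is a [4+2] cycloaddition of an alpha-oxoketene with a carbonyl compound to a 1,3-dioxin-4-one.

Same in both members: cyclobutanone stands on the left-hand side, with its carbonyl carbon C3 and carbonyl oxygen O1. Beside it stands the alpha-oxoketene, a chain C8, C6, C5 with O10 on C8 and O9 on C5, the ketene end being C5. The right-hand side of each member is one molecule: a six-membered ring of C8, C6, C5, O1, C3 and O10, with C3 also a member of the four-membered carbon ring, which makes C3 a spiro centre. Two bonds form, the same two in both members: O10-C3 and C5-O1. No bond breaks outright. C3-O1 drops to a single bond, O10-C8 drops to a single bond, and C6-C5 drops to a single bond. C8-C6 rises to a double bond. The one changed group is a bromine atom in the bromo member and a trifluoromethyl group in the trifluoromethyl member. It sits on C8 on both sides, directly on an atom whose bonds change: O10-C8 and C8-C6 both end there. C8 carries neither new bond, but its neighbour O10 is an end of O10-C3.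

Lower means more negative or less positive, and a lower member is named only where the two differ by more than 1.0 kcal/mol; neither the kind of energy nor the medium changes: each number is an electronic reaction energy in the gas phase; for both members the reaction energy is taken between the separate, relaxed molecules of the two sides, right-hand side less left-hand side; reactants and products keep the structures optimised at B3LYP-D3(BJ)/def2-SVP, at whichever level their energy is computed.

At B3LYP-D3(BJ)/def2-SVP, -18.3 kcal/mol is computed as the reaction energy of the bromo member, -29.9 kcal/mol as that of the trifluoromethyl member; the difference comes to 11.6 kcal/mol, and the lower value belongs to the trifluoromethyl member.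

Taken at ωB97M-V/def2-TZVP, the reaction energy is -19.4 kcal/mol in the bromo member's case and -29.1 kcal/mol in the trifluoromethyl member's; the two differ by 9.7 kcal/mol, with the trifluoromethyl member the lower.

Subtracting the bromo member's reaction energy from the trifluoromethyl member's gives the energy of a formal exchange: the trifluoromethyl member's reaction forwards, the bromo member's backwards.

Putting ωB97M-V/def2-TZVP in place of B3LYP-D3(BJ)/def2-SVP shifts the bromo member's reaction energy by -1.1 kcal/mol and the trifluoromethyl member's by +0.8 kcal/mol; that takes the difference from -11.6 kcal/mol to -9.7 kcal/mol: a change of 1.9 kcal/mol.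

The count for this class covers 824 pairs built from 468 reactions: the median sizes are 1.3 kcal/mol for the shift of a reaction energy and 0.6 kcal/mol for the change of a difference; in eight pairs out of ten the change stays at 1.4 kcal/mol or less; 551 pairs can be ranked at B3LYP-D3(BJ)/def2-SVP, and at ωB97M-V/def2-TZVP the ranking is unchanged in 472, reversed in 1 and lost, as too close, in 78; that count includes this pair.

Looking ahead to the next pair of this class, the difference at B3LYP-D3(BJ)/def2-SVP serves as the estimate at ωB97M-V/def2-TZVP, to within 1.4 kcal/mol eight times out of ten; the ranking is kept in 472 of 551 ranked pairs; the 0.6 kcal/mol of a difference compares with 1.3 kcal/mol for a reaction energy on its own: at least double; what is measured is the change of level, not the error of either level.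

For this pair the rule is off by 1.9 kcal/mol, a miss outside the 1.4 kcal/mol that covers eight pairs in ten; the ranking is the same both times: the trifluoromethyl member lies lower at B3LYP-D3(BJ)/def2-SVP and at ωB97M-V/def2-TZVP.

How often such an estimate holds was counted on some computed cases of the class; for further cases it may hold less often.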